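Which bonds have to be made and broken in `CN(C)[C:7](=[S:8])[O:6][CH2:4]/[CH:5]=[CH:1]/C#N>>CN(C)[C:7]([S:8][C@@H:1](C#N)[CH:5]=[CH2:4])=[O:6]`? S8-C1 has to form and O6-C4 has to break. The drawing asks for changes elsewhere too: C7-O6 rises to a double bond, S8-C7 drops to a single bond, C4-C5 rises to a double bond and C5-C1 drops to a single bond. As drawn, from left to right, this step is a [3,3] rearrangement of an O-allylic thiono compound to the S-allylic thiolo compound, drawn as one step. In the calculation, the reacting atoms form a ring of six atoms at the saddle point, in the chair shape.

What has to be known next? How high does that saddle point stand above the reactant, and which number deserves the name of barrier, when one saddle point can be quoted in several kinds of energy, at several levels and in several media? Before any figure can be trusted, its terms must be fixed: the level is ωB97M-V/def2-TZVP//B3LYP-D3(BJ)/def2-SVP in the gas phase, the energies are given in electronic energy and a barrier is counted from the reactant at its lowest located minimum, unless something else is named. On those terms the calculation gives a barrier of 37.5 kcal/mol above the reactant at its lowest located minimum, in electronic energy at ωB97M-V/def2-TZVP//B3LYP-D3(BJ)/def2-SVP in the gas phase.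

What happens once the vibrations enter? Zero-point energy brings a barrier of 36.0 kcal/mol above the reactant at its lowest located minimum, in electronic energy with zero-point energy at ωB97M-V/def2-TZVP//B3LYP-D3(BJ)/def2-SVP in the gas phase. Enthalpy is the next thing to ask about, and here the calculation has a barrier of 35.7 kcal/mol above the reactant at its lowest located minimum, in enthalpy at ωB97M-V/def2-TZVP//B3LYP-D3(BJ)/def2-SVP in the gas phase. A sceptic then asks for free energy, and the harmonic treatment supplies a barrier of 37.1 kcal/mol above the reactant at its lowest located minimum, in free energy (harmonic, 1 atm) at ωB97M-V/def2-TZVP//B3LYP-D3(BJ)/def2-SVP in the gas phase. Are the low modes a weak point of that figure? Their treatment after Grimme yields a barrier of 36.8 kcal/mol above the reactant at its lowest located minimum, in free energy (low modes after Grimme, 1 atm) at ωB97M-V/def2-TZVP//B3LYP-D3(BJ)/def2-SVP in the gas phase. A standard state is the reference to which a free energy is tied, with each dissolved species taken at a fixed concentration. With that reference, the harmonic treatment yields a barrier of 37.1 kcal/mol above the reactant at its lowest located minimum, in free energy (harmonic, 1 M) at ωB97M-V/def2-TZVP//B3LYP-D3(BJ)/def2-SVP in the gas phase. The low-mode treatment then comes to a barrier of 36.8 kcal/mol above the reactant at its lowest located minimum, in free energy (low modes after Grimme, 1 M) at ωB97M-V/def2-TZVP//B3LYP-D3(BJ)/def2-SVP in the gas phase.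

What do other levels say on the very same geometries? On the geometries optimised at B3LYP-D3(BJ)/def2-SVP, the saddle point's and those of the minima on both sides, the barrier in electronic energy above the reactant at its lowest located minimum in the gas phase comes to 30.8 kcal/mol at B3LYP-D3(BJ)/def2-SVP, 38.0 kcal/mol at M06-2X/6-311+G(d,p), 39.4 kcal/mol at M06-2X/6-31G(d), 37.9 kcal/mol at ωB97X-D/def2-TZVP and 37.5 kcal/mol at ωB97M-V/def2-TZVP. How far does each stand from the level that produced those geometries? Taking them in turn, from B3LYP-D3(BJ)/def2-SVP to M06-2X/6-311+G(d,p)//B3LYP-D3(BJ)/def2-SVP the barrier, counted from the reactant at its lowest located minimum, rises by 7.2 kcal/mol; both barriers are in electronic energy in the gas phase. Next, from B3LYP-D3(BJ)/def2-SVP to M06-2X/6-31G(d)//B3LYP-D3(BJ)/def2-SVP the barrier, counted from the reactant at its lowest located minimum, rises by 8.6 kcal/mol; both barriers are in electronic energy in the gas phase. Likewise, from B3LYP-D3(BJ)/def2-SVP to ωB97X-D/def2-TZVP//B3LYP-D3(BJ)/def2-SVP the barrier, counted from the reactant at its lowest located minimum, rises by 7.1 kcal/mol; both barriers are in electronic energy in the gas phase.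

Two media remain to be asked about, each under two continuum models. For the first, at B3LYP-D3(BJ)/def2-SVP, in electronic energy, a conductor-like polarizable continuum model of acetonitrile in place of the gas phase moves the barrier, counted from the reactant at its lowest located minimum, by 0.3 kcal/mol: the two values count as about the same, and at B3LYP-D3(BJ)/def2-SVP, in electronic energy, the SMD (solvation model based on density) continuum model of acetonitrile in place of the gas phase moves the barrier, counted from the reactant at its lowest located minimum, by 0.1 kcal/mol: the two values count as about the same. For the second, at B3LYP-D3(BJ)/def2-SVP, in electronic energy, a conductor-like polarizable continuum model of toluene in place of the gas phase moves the barrier, counted from the reactant at its lowest located minimum, by 0.1 kcal/mol: the two values count as about the same, and at B3LYP-D3(BJ)/def2-SVP, in electronic energy, the SMD (solvation model based on density) continuum model of toluene in place of the gas phase moves the barrier, counted from the reactant at its lowest located minimum, by 0.6 kcal/mol: the two values count as about the same.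

Where does the step lead? The path shows a -5.6 kcal/mol reaction energy between the minima at the two ends of the path, in electronic energy at B3LYP-D3(BJ)/def2-SVP in the gas phase. The step has a -7.9 kcal/mol reaction energy between the minima at the two ends of the path, in electronic energy at ωB97M-V/def2-TZVP//B3LYP-D3(BJ)/def2-SVP in the gas phase.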